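In `COC(=O)[c:10]1[n:1][n:4][cH:5][n:6][n:7]1.CC(C)[C:8]#[CH:11]>>COC(=O)[C@:10]12[N:1]=[N:4][C@H:5]([N:6]=[N:7]1)[C:8](C(C)C)=[CH:11]2`, the ester group sits on C10 of the six-membered ring and a hydrogen sits on C5. Each of these two ring carbons has two nitrogen neighbours: N1 and N7 at C10, N4 and N6 at C5. The alkyne carries an isopropyl group on C8 and a hydrogen on C11. The step drawn here, read from left to right, is a Diels-Alder reaction of an azine with an alkyne. The drawing pairs C11 with the ester-bearing C10 and C8 with C5, so C10-C11 and C5-C8 are the two new bonds. In the product, N1-N4 and N7-N6 are double bonds, and a double bond joins C8 and C11.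

The forecaster reasoned that the barrier would suffer from a weak partner, because the linear geometry of the alkyne would have to bend and the ring would carry one activating group alone. The forecaster judged that the ring and the triple bond would be traded for two carbon-carbon sigma bonds and a new double bond, and that this exchange should be clearly downhill.

Unless something else is named, barriers are counted from the separated molecules and given in electronic energy, in the gas phase, at ωB97M-V/def2-TZVP//B3LYP-D3(BJ)/def2-SVP. The calculation gives a barrier of 13.1 kcal/mol at ωB97M-V/def2-TZVP//B3LYP-D3(BJ)/def2-SVP in the gas phase, in electronic energy, above the separated molecules. The blind forecast of 22.0 kcal/mol for the barrier in electronic energy above the separated molecules at ωB97M-V/def2-TZVP//B3LYP-D3(BJ)/def2-SVP in the gas phase turned out 8.9 kcal/mol too high.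

This bare electronic value is the starting point for the other kinds of energy. Zero-point energy is the vibrational energy that a molecule keeps even in its lowest state. With that term the step has a barrier of 14.2 kcal/mol at ωB97M-V/def2-TZVP//B3LYP-D3(BJ)/def2-SVP in the gas phase, in electronic energy with zero-point energy, above the separated molecules. Next comes a barrier of 13.6 kcal/mol at ωB97M-V/def2-TZVP//B3LYP-D3(BJ)/def2-SVP in the gas phase, in enthalpy, above the separated molecules. Free energy brings a barrier of 27.8 kcal/mol at ωB97M-V/def2-TZVP//B3LYP-D3(BJ)/def2-SVP in the gas phase, in free energy (harmonic, 1 atm), above the separated molecules. Another treatment of the low modes gives a barrier of 28.3 kcal/mol at ωB97M-V/def2-TZVP//B3LYP-D3(BJ)/def2-SVP in the gas phase, in free energy (low modes after Grimme, 1 atm), above the separated molecules. A change of standard state gives a barrier of 25.9 kcal/mol at ωB97M-V/def2-TZVP//B3LYP-D3(BJ)/def2-SVP in the gas phase, in free energy (harmonic, 1 M), above the separated molecules. With both changes the step has a barrier of 26.4 kcal/mol at ωB97M-V/def2-TZVP//B3LYP-D3(BJ)/def2-SVP in the gas phase, in free energy (low modes after Grimme, 1 M), above the separated molecules.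

The saddle point and the minima can also be taken, unchanged, to other levels. On the geometries optimised at B3LYP-D3(BJ)/def2-SVP, the saddle point's and those of the minima on both sides, the barrier in electronic energy above the separated molecules in the gas phase comes to 9.0 kcal/mol at B3LYP-D3(BJ)/def2-SVP, 7.5 kcal/mol at B3LYP-D3(BJ)/6-31G(d), 12.7 kcal/mol at ωB97X-D/def2-SVP and 13.1 kcal/mol at ωB97M-V/def2-TZVP. Set against the level of the geometries, going from B3LYP-D3(BJ)/def2-SVP to ωB97X-D/def2-SVP//B3LYP-D3(BJ)/def2-SVP, in electronic energy in the gas phase, raises the barrier, counted from the separated molecules, by 3.7 kcal/mol. Going from B3LYP-D3(BJ)/def2-SVP to B3LYP-D3(BJ)/6-31G(d)//B3LYP-D3(BJ)/def2-SVP, in electronic energy in the gas phase, lowers the barrier, counted from the separated molecules, by 1.5 kcal/mol.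

The medium comes last. For toluene, at B3LYP-D3(BJ)/def2-SVP, in electronic energy, a conductor-like polarizable continuum model of toluene in place of the gas phase raises the barrier, counted from the separated molecules, by 2.0 kcal/mol. At B3LYP-D3(BJ)/def2-SVP, in electronic energy, the SMD (solvation model based on density) continuum model of toluene in place of the gas phase raises the barrier, counted from the separated molecules, by 4.9 kcal/mol. Turning to acetonitrile, at B3LYP-D3(BJ)/def2-SVP, in electronic energy, a conductor-like polarizable continuum model of acetonitrile in place of the gas phase raises the barrier, counted from the separated molecules, by 3.5 kcal/mol. At B3LYP-D3(BJ)/def2-SVP, in electronic energy, the SMD (solvation model based on density) continuum model of acetonitrile in place of the gas phase raises the barrier, counted from the separated molecules, by 5.8 kcal/mol.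

The step leads to the bicyclic product. The path has a reaction energy of -39.1 kcal/mol at ωB97M-V/def2-TZVP//B3LYP-D3(BJ)/def2-SVP in the gas phase, in electronic energy, between the minima at the two ends of the path. The geometry's own level gives a reaction energy of -37.3 kcal/mol at B3LYP-D3(BJ)/def2-SVP in the gas phase, in electronic energy, between the minima at the two ends of the path. The step also has a reaction energy of -45.1 kcal/mol at ωB97M-V/def2-TZVP//B3LYP-D3(BJ)/def2-SVP in the gas phase, in electronic energy, between the separate, relaxed molecules of the two sides. The blind forecast of -27.0 kcal/mol for the reaction energy in electronic energy between the separate, relaxed molecules of the two sides at ωB97M-V/def2-TZVP//B3LYP-D3(BJ)/def2-SVP in the gas phase turned out 18.1 kcal/mol too high.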